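Read `[N-:4]=[N+:9]=[O:7].CC/[CH:3]=[CH:2]/C>>CC[C@H:3]1[O:7][N:9]=[N:4][C@@H:2]1C` with me: which bonds have to be made and broken? Two are made, O7-C3 and N4-C2, and none breaks outright. The step drawn here, read from left to right, is a 1,3-dipolar cycloaddition of nitrous oxide to an alkene. What are you looking at? On the left stands nitrous oxide, a chain of N4, N9 and O7, with a formal negative charge on N4 and a formal positive charge on N9. Its partner is an alkene drawn trans, with C2 and C3 as its double-bond carbons. Where do the groups sit? C2 carries a methyl group, C3 an ethyl group, and each carries one hydrogen. C3-C2 drops to a single bond, O7-N9 likewise. What is new in the product? You get a five-membered ring free of formal charges, with oxygen on the ethyl-bearing carbon and nitrogen on the methyl-bearing carbon; both carbons are drawn as stereocentres. Geometries from B3LYP-D3(BJ)/def2-SVP; on them electronic energies in the gas phase, barriers from the separated molecules. At B3LYP-D3(BJ)/def2-SVP this step's barrier is 22.8 kcal/mol, at ωB97M-V/def2-TZVP 28.2 kcal/mol: a move by +5.4 kcal/mol. In its class the 284 steps computed alike have a median move of +5.4 kcal/mol; eight of ten moves range from +4.5 kcal/mol to +6.1 kcal/mol: this step lies inside that span. For a next step of this class computed alike, add the class's median to its barrier at B3LYP-D3(BJ)/def2-SVP and allow 0.9 kcal/mol either way for the barrier at ωB97M-V/def2-TZVP: of the steps counted, eight of ten or more bear that out. Before anything is added, this step's two barriers stand 5.4 kcal/mol apart; the median puts the sum at 28.2 kcal/mol, a distance of 0.0 kcal/mol: within the allowance. This step is itself among the 284 steps counted.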